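`COC[S@@:8](=O)[O:3][CH2:7][C:6]#[CH:2]`

A methoxymethyl group and a doubly bonded oxygen sit on the sulfur S8 at the left of `COC[S@@:8](=O)[O:3][CH2:7][C:6]#[CH:2]>>COC[S@:8](=O)([CH:2]=[C:6]=[CH2:7])=[O:3]`. The step drawn here, read from left to right, is a [2,3] rearrangement of a propargyl sulfinate to an allenyl sulfone.

What links S8 to the carbon chain in the reactant? A single bond runs from S8 to O3, and O3 is tied to the methylene carbon C7. C7 carries C6, and a triple bond joins C6 to the terminal carbon C2, which bears one hydrogen.

Which bonds are made and broken? C7-O3 breaks and C2-S8 forms. At the saddle point the reacting atoms form a ring of five atoms.

What does the product hold? O3-S8 rises to a double bond, which gives S8 two doubly bonded oxygens. C6-C7 rises to a double bond, and C2-C6 goes from triple to double. C2, C6 and C7 now form an allene chain, with C7 as a methylene end and C2 bearing one hydrogen and S8.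

The structures are the gas-phase ones throughout, and a solvent model is laid on them in single-point calculations; barriers are heights above the reactant at its lowest located minimum; the barriers told here are electronic energies, all at B3LYP-D3(BJ)/def2-SVP. The barrier of this step is 34.1 kcal/mol in the gas phase, 30.7 kcal/mol in a conductor-like polarizable continuum model of acetonitrile, a shift of -3.4 kcal/mol with the change of medium. In the class as counted, 79 steps, a median shift of -1.9 kcal/mol is found, and a span of -3.1 kcal/mol to -1.3 kcal/mol for eight of ten; this step belongs to those counted and lies below that span. When a further step of the class is taken up, the barrier in the gas phase less 1.9 kcal/mol serves as the estimate of the one in the conductor-like model of acetonitrile, plus or minus 1.2 kcal/mol (so far does the span reach from its median); the margin is on the shift alone, not on how true the continuum model is; at 1.2 kcal/mol the margin is over half of the median's 1.9 kcal/mol: the rule says which way the barrier shifts rather than how far. Worked through for this step, 34.1 kcal/mol less 1.9 kcal/mol equals 32.2 kcal/mol, while the conductor-like model of acetonitrile gives 30.7 kcal/mol, a distance of 1.5 kcal/mol, outside the margin; without the 1.9 kcal/mol of the rule the gap is 3.4 kcal/mol. Oxidised sulfur needs a larger basis than def2-SVP. On the same geometries the more reliable ωB97M-V/def2-TZVP gives this step a gas-phase barrier of 27.5 kcal/mol.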